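`[CH3:7][OH:8].N#Cc1ccc([C:6](C2CC2)=[O:1])cc1`

What sits on the reacting atoms? C6 carries a cyclopropyl ring and a benzene ring, and that benzene ring bears a cyano group para to C6. O1 is the carbonyl oxygen on C6. In the other molecule C7 bears O8 and H7, and O8 bears H8. I write the step down: `[CH3:7][OH:8].N#Cc1ccc([C:6](C2CC2)=[O:1])cc1>>[CH2:7]=[O:8].N#Cc1ccc([C@H:6](C2CC2)[OH:1])cc1`. The step drawn here, read from left to right, is an uncatalysed transfer of two hydrogens from an alcohol to a carbonyl group.

Now I count the bonds. H7-C7 breaks and O8-H8 breaks. H7-C6 forms and H8-O1 forms. C7-O8 rises to a double bond. C6-O1 drops to a single bond. So H7 goes from C7 to C6, and H8 goes from O8 to O1.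

What would one expect from the structures alone? The forecaster reasoned that both hydrogens would move through one cyclic arrangement, with one stage and no intermediate. It expected O8-H8 to change before H7-C7. It reasoned that shifting H8 toward O1 should cost little and should put negative charge on O8. That charge should make H7 a better hydride donor. The hard part would be the hydride move. The forecaster argued that the cyano group should help at C6 and that the cyclopropyl group should offset this slightly. It reasoned that the step should stay costly with no metal or acid to stabilise the charges. It expected a central transition state since one carbonyl would be traded for another.

Now I walk the path. What follows is electronic energy at B3LYP-D3(BJ)/def2-SVP in the gas phase wherever nothing else is named, with each barrier counted from the complex of the two partners. Bond orders are Wiberg bond orders in the IAO basis and charges are IAO charges. I look at H7, between C7 and C6, and at H8, between O8 and O1. 1% into the stretch of the path in which the bonds change, the electronic energy at B3LYP-D3(BJ)/def2-SVP in the gas phase stands at 11.3 kcal/mol above the complex of the two partners; H7-C6 is 1.97 Å long (bond order 0.04), H8-O1 is 1.60 Å long (0.12), H7-C7 is 1.10 Å long (0.91), O8-H8 is 0.98 Å long (0.76).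

I note that and move on. Where does the transition state lie? The transition state comes at 47% of the stretch of the path in which the bonds change. The blind forecast that the transition state would be central holds: judged by how far the bond changes have come, the transition state is central. I go to that point and read the same four bonds: H7-C6, H8-O1, H7-C7 and O8-H8. 47% into the stretch of the path in which the bonds change, the electronic energy at B3LYP-D3(BJ)/def2-SVP in the gas phase stands at 36.3 kcal/mol above the complex of the two partners; H7-C6 is 1.36 Å long (bond order 0.45), H8-O1 is 1.12 Å long (0.52), H7-C7 is 1.34 Å long (0.47), O8-H8 is 1.27 Å long (0.36). At 47% of that stretch the path is not yet at its end: the energy there lies 22.0 kcal/mol above the minimum at the product end of the path. The calculation gives a reaction energy in electronic energy between the minima at the two ends of the path at B3LYP-D3(BJ)/def2-SVP in the gas phase that comes to 14.3 kcal/mol.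

How high is the barrier? The computed climb comes to a barrier of 36.3 kcal/mol in electronic energy above the complex of the two partners at B3LYP-D3(BJ)/def2-SVP in the gas phase. Beside it stands a barrier of 40.3 kcal/mol in electronic energy above the complex of the two partners at ωB97M-V/def2-TZVP//B3LYP-D3(BJ)/def2-SVP in the gas phase. For the height, the blind forecast of 42.0 kcal/mol for the barrier in electronic energy above the complex of the two partners at B3LYP-D3(BJ)/def2-SVP in the gas phase was 5.7 kcal/mol too high.

Do the bonds change together or one after the other? Along the path H8-O1 and H7-C6 change together. The blind forecast that O8-H8 would change before H7-C7 along the path stays open: the calculation does not settle it. As for the shape of the path, the forecast that the path would run in one stage holds: the path has a single stage.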